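`C[SiH:7](C)[C:8](c1ccc(C(F)(F)F)cc1)=[O:3]`

Si7-O3 has to be made and Si7-C8 has to be broken, in this step as drawn: `C[SiH:7](C)[C:8](c1ccc(C(F)(F)F)cc1)=[O:3]>>C[SiH:7](C)[O:3][C:8]c1ccc(C(F)(F)F)cc1`. As drawn, from left to right, this step is a 1,2-shift of silicon from carbon to oxygen in an acylsilane.

Notes on the reactant, atom by atom. C8 is the carbonyl carbon, with three neighbours: Si7, O3 through a double bond, and a carbon of an aromatic ring. Si7 is a dimethylsilyl silicon with four partners: two methyl groups, one hydrogen and C8. O3 is a terminal oxygen, bonded to C8 alone. Si7 and O3 share C8 as a common neighbour and have no bond between them in the reactant. The aromatic ring on C8 is a six-membered benzene ring, and it carries a trifluoromethyl group para to C8. Neither side of the drawing has a formal charge.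

Now the bond between the two atoms that stay joined: C8-O3 drops to a single bond. The product is new in three places. O3 is now a bridging oxygen, with single bonds to Si7 and to C8. Si7 now bears O3 as its fourth partner, beside the two methyl groups and the hydrogen. C8 now bears two bonds, to O3 and to the aromatic ring, with no hydrogen on it: a neutral divalent carbon, so the product as drawn is a carbene.

On geometries from B3LYP-D3(BJ)/def2-SVP throughout: electronic energies in the gas phase, with barriers from the reactant at its lowest located minimum. This step's barrier reads 36.6 kcal/mol at B3LYP-D3(BJ)/def2-SVP and 29.7 kcal/mol at ωB97M-V/def2-TZVP, a move by -6.9 kcal/mol. Of its class 87 steps are computed alike: for them that move has a median of -7.0 kcal/mol, and eight of ten lie between -7.7 kcal/mol and -6.7 kcal/mol: this step lies inside that span. The barrier at ωB97M-V/def2-TZVP of a next step computed alike is estimated by its barrier at B3LYP-D3(BJ)/def2-SVP with the class's median added, give or take 0.7 kcal/mol: of the steps counted, eight of ten or more bear that out. Left as it stands, this step's 36.6 kcal/mol at B3LYP-D3(BJ)/def2-SVP lies 6.9 kcal/mol from its barrier at ωB97M-V/def2-TZVP; the sum with the median, 29.6 kcal/mol, is 0.1 kcal/mol off, within the allowance. None of the 87 steps counted is this step.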